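`FC(F)(F)[C:9]([CH:1]=[CH2:8])=[CH2:7].COC(=O)[C:6](Cl)=[CH2:2]`

Notes to self. The ring to keep in mind has six atoms: C7, C9, C1 and C8 from the diene `FC(F)(F)[C:9]([CH:1]=[CH2:8])=[CH2:7]`, and C2 and C6 from the dienophile `COC(=O)[C:6](Cl)=[CH2:2]`. C9 carries the trifluoromethyl group, and C6 carries the chlorine and the ester group. Two bonds form, and the ends can pair in two ways. Pairing C8 with C2 and C7 with C6 is the meta way: `FC(F)(F)[C:9]([CH:1]=[CH2:8])=[CH2:7].COC(=O)[C:6](Cl)=[CH2:2]>>COC(=O)[C@@:6]1(Cl)[CH2:7][C:9](C(F)(F)F)=[CH:1][CH2:8][CH2:2]1`. In that product, one atom, C7, stands between C9 and C6. Pairing C8 with C6 and C7 with C2 is the para way: `FC(F)(F)[C:9]([CH:1]=[CH2:8])=[CH2:7].COC(=O)[C:6](Cl)=[CH2:2]>>COC(=O)[C@@:6]1(Cl)[CH2:8][CH:1]=[C:9](C(F)(F)F)[CH2:7][CH2:2]1`. In that product, C8 and C1 stand between C9 and C6 on one side of the ring, C2 and C7 on the other. On both ways C1-C9 rises to a double bond, C8-C1 drops to a single bond, C9-C7 drops to a single bond, and C2-C6 drops to a single bond. Each pairing also comes in two shapes: endo, with the methoxycarbonyl group towards the diene's two inner carbons, and exo, with it away from them. That makes four paths to follow: endo meta, exo para, endo para, exo meta.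

Open questions. How far has each new bond come at each transition state? How high is each barrier? Does the pairing or the shape separate the paths?

Bonds to begin with, and a note on terms: the charges are IAO charges and the bond orders are of Wiberg's kind, in the IAO basis, at B3LYP-D3(BJ)/def2-SVP. Going through the four in turn, C8-C2 has made 44% of its change in bond order at the transition state of the endo meta path, and C7-C6 has made 24% of its change in bond order. Next, C8-C6 has made 22% of its change in bond order at the transition state of the exo para path, and C7-C2 has made 46% of its change in bond order. Then C8-C6 has made 22% of its change in bond order at the transition state of the endo para path, and C7-C2 has made 46% of its change in bond order. Then C8-C2 has made 44% of its change in bond order at the transition state of the exo meta path, and C7-C6 has made 25% of its change in bond order. On where the saddle points stand along the way, the transition state is early in all four paths.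

Now the energies. Here the level is ωB97M-V/def2-TZVP//B3LYP-D3(BJ)/def2-SVP in the gas phase, energies are told in electronic energy and a barrier is measured from the separated molecules, save where something else is named. The calculation comes to a barrier of 15.1 kcal/mol in electronic energy above the separated molecules at ωB97M-V/def2-TZVP//B3LYP-D3(BJ)/def2-SVP in the gas phase on the endo meta path. Next comes a barrier of 16.6 kcal/mol in electronic energy above the separated molecules at ωB97M-V/def2-TZVP//B3LYP-D3(BJ)/def2-SVP in the gas phase on the exo para path. Then there is a barrier of 16.1 kcal/mol in electronic energy above the separated molecules at ωB97M-V/def2-TZVP//B3LYP-D3(BJ)/def2-SVP in the gas phase on the endo para path. The fourth member has a barrier of 16.3 kcal/mol in electronic energy above the separated molecules at ωB97M-V/def2-TZVP//B3LYP-D3(BJ)/def2-SVP in the gas phase on the exo meta path. The spread comes out as a range of 1.5 kcal/mol between the lowest and the highest value of the barrier in electronic energy above the separated molecules at ωB97M-V/def2-TZVP//B3LYP-D3(BJ)/def2-SVP in the gas phase in the series.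

Verdict, then. Setting the two endo paths side by side, the barrier in electronic energy above the separated molecules at ωB97M-V/def2-TZVP//B3LYP-D3(BJ)/def2-SVP in the gas phase of the endo meta path and that of the endo para path lie 0.9 kcal/mol apart, which counts as about the same. For these two, the endo meta path and the endo para path lie too close to name a winner.

Shape next, with the pairing held fixed: the barrier in electronic energy above the separated molecules at ωB97M-V/def2-TZVP//B3LYP-D3(BJ)/def2-SVP in the gas phase on the endo meta path, 15.1 kcal/mol, is lower than that on the exo meta path, 16.3 kcal/mol. Between the two exo paths, the barrier in electronic energy above the separated molecules at ωB97M-V/def2-TZVP//B3LYP-D3(BJ)/def2-SVP in the gas phase on the exo meta path, 16.3 kcal/mol, and that on the exo para path, 16.6 kcal/mol, are about the same.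

Back to the two new bonds, side by side. For the meta pairing in its two shapes, at the transition state of the endo meta path, C7-C6 is less advanced than C8-C2, and at the transition state of the exo meta path, C7-C6 is less advanced than C8-C2. For the para pairing, C7-C2 is further along than C8-C6 at the transition state of the endo para path, and C7-C2 is further along than C8-C6 at the transition state of the exo para path.

What about the two dienophile carbons? The optimised structure has C6 with a charge of -0.07 e at the transition state of the endo meta path and C2 with a charge of -0.24 e. The endo para structure has C6 with a charge of -0.07 e at the transition state of the endo para path and C2 with a charge of -0.25 e.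

Now the products, all four set in a row: in rising order of the reaction energy in electronic energy between the separate, relaxed molecules of the two sides at ωB97M-V/def2-TZVP//B3LYP-D3(BJ)/def2-SVP in the gas phase: the endo meta path, -52.8 kcal/mol, and the endo para path, -52.5 kcal/mol, and the exo para path, -52.5 kcal/mol, and the exo meta path, -52.1 kcal/mol, about the same.

Last check, the same two endo paths at the geometry's own level. The calculation has a barrier of 7.1 kcal/mol in electronic energy above the separated molecules at B3LYP-D3(BJ)/def2-SVP in the gas phase on the endo meta path. Beside it stands a barrier of 7.9 kcal/mol in electronic energy above the separated molecules at B3LYP-D3(BJ)/def2-SVP in the gas phase on the endo para path.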